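A: On seeing `CO[C@@:9]12[CH:1]=[CH:2][C@@H:6]([CH2:10][CH2:3]1)[C:8]([N+](=O)[O-])=[C:11]2C(F)(F)F>>CO[c:9]1[cH:1][cH:2][cH:6][c:8]([N+](=O)[O-])[c:11]1C(F)(F)F.[CH2:10]=[CH2:3]` the forecaster thought that the ring would end up as an arene.

B: Before its reasoning, what can be read off the drawing?

A: A two-carbon bridge, C10-C3, spans the bridgeheads C9 and C6. C9 stands between C1 and C11 and carries the methoxy group. C6 stands between C2 and C8 and carries a hydrogen. The nitro group sits on C8 and the trifluoromethyl group on C11. C1-C2 and C8-C11 are the two double bonds of the reactant. C9-C3 and C6-C10 break, and the bridge leaves as the alkene. The step drawn here, read from left to right, is a retro-Diels-Alder loss of an alkene from a bicyclooctadiene to an arene.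

B: What did the arene suggest about the transition state?

A: The forecaster reasoned that the step should run strongly downhill. It concluded that the transition state should be early.

B: Did it treat the two breaking bonds alike?

A: It argued that the oxygen of the methoxy group could help C9-C3 loosen. It reasoned that the nitro group on C8 would give C6 no such help. It expected C9-C3 to be the longer of the two bonds at the saddle point and C6-C10 the shorter.

B: And the height of the barrier?

A: The forecaster argued that forming the arene should pull the barrier down. It argued as well that breaking two carbon-carbon single bonds in one step should hold the barrier up.

B: Then let us go through the calculation, geometry first. What happens at C9?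

A: The optimised structures have C9-C3 at 1.58 Å at the reactant end of the path and then C9-C3 at 2.15 Å at the transition state. The forecast of 2.28 Å for C9-C3 came out 0.13 Å too long, which counts as a hit.

B: And at C6?

A: Here the structures have C6-C10 at 1.57 Å at the reactant end of the path and then C6-C10 at 2.00 Å at the transition state. The forecast of 2.10 Å for C6-C10 came out 0.10 Å too long, which counts as a hit.

B: How far have those two bonds come in electronic terms?

A: By bond order is meant the Wiberg bond order in the IAO basis, by charge the IAO charge, at B3LYP-D3(BJ)/def2-SVP. The saddle point carries a bond order of 0.42 for C9-C3 at the transition state and a bond order of 0.52 for C6-C10. C9-C3 has covered 55% of the way to its product bond order, and C6-C10 has covered 45% of the way to its product bond order. The two breaking bonds have made 50% of their change in bond order on average. The blind forecast that the transition state would be early does not hold: the saddle point is central. The path has a single stage.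

B: What do the remaining bonds look like at that point?

A: The bridge has a bond order of 1.41 for C10-C3 at the transition state, and the two drawn double bonds of the ring have a bond order of 1.68 for C1-C2 and a bond order of 1.59 for C8-C11. At one bridgehead stand a bond order of 1.16 for C9-C1 and a bond order of 1.13 for C9-C11. At the other stand a bond order of 1.18 for C2-C6 and a bond order of 1.16 for C6-C8.

B: What about the charges on the two bridge carbons?

A: The calculation sets a charge of -0.23 e on C10 at the reactant end of the path beside a charge of -0.26 e on C10 at the transition state. For the other bridge carbon it sets a charge of -0.26 e on C3 at the reactant end of the path beside a charge of -0.30 e on C3 at the transition state.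

B: Now the energies. On what footing do they stand?

A: What follows is electronic energy with zero-point energy at ωB97M-V/def2-TZVP on geometries from B3LYP-D3(BJ)/def2-SVP in the gas phase, with each barrier counted from the minimum at the reactant end of the path, wherever nothing else is named. The step as a whole carries a -5.6 kcal/mol reaction energy in electronic energy with zero-point energy between the minima at the two ends of the path at ωB97M-V/def2-TZVP//B3LYP-D3(BJ)/def2-SVP in the gas phase.

B: Does a continuum medium shift the barrier?

A: The barrier, counted from the reactant at its lowest located minimum, moves by 1.0 kcal/mol on the way from the gas phase into a conductor-like polarizable continuum model of acetonitrile, at B3LYP-D3(BJ)/def2-SVP, in electronic energy: the two values count as about the same. The barrier, counted from the reactant at its lowest located minimum, moves by 0.3 kcal/mol on the way from the gas phase into the SMD (solvation model based on density) continuum model of acetonitrile, at B3LYP-D3(BJ)/def2-SVP, in electronic energy: the two values count as about the same.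

B: And how high is the barrier from one functional to the next?

A: With the saddle point and the minima on both sides kept as optimised at B3LYP-D3(BJ)/def2-SVP, the barrier in electronic energy with zero-point energy above the minimum at the reactant end of the path in the gas phase comes to 22.8 kcal/mol at B3LYP-D3(BJ)/def2-SVP, 24.0 kcal/mol at B3LYP/6-31G(d), 23.2 kcal/mol at B3LYP-D3(BJ)/6-31G(d), 27.6 kcal/mol at M06-2X/6-311+G(d,p) and 30.3 kcal/mol at ωB97M-V/def2-TZVP. The blind forecast of 28.0 kcal/mol for the barrier in electronic energy with zero-point energy above the minimum at the reactant end of the path at ωB97M-V/def2-TZVP//B3LYP-D3(BJ)/def2-SVP in the gas phase came out 2.3 kcal/mol too low.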